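The bonds to be made and broken are read off the reaction as drawn: `O=c1o[cH:9][cH:3][cH:5][c:6]1C(F)(F)F.CN(C)C(=O)[C:4]#[CH:1]>>CN(C)C(=O)[C:4]1=[CH:1][C@@:6]2(C(F)(F)F)C(=O)O[C@@H:9]1[CH:3]=[CH:5]2`. As drawn, from left to right, this step is a Diels-Alder reaction of a 2-pyrone with an alkyne. Two bonds form, C6-C1 and C9-C4, and no bond breaks: every atom of both molecules stays in the product. The pyrone is a six-membered ring of five carbons and one oxygen. The ring oxygen links C9 to the carbonyl carbon, and that carbonyl carbon is bonded to C6. From C9 the ring runs on through C3 and C5 to C6. C9, C3 and C5 each carry one hydrogen, and C6 carries the trifluoromethyl group. C9 and C6 are the two ends of this four-carbon stretch, and they are the pyrone atoms that take the new bonds. The other molecule is a terminal alkyne with the triple bond C1-C4. C1 carries one hydrogen, and C4 carries the dimethylamide group through its carbonyl carbon. As drawn, the hydrogen-bearing C1 bonds to C6, and the amide-bearing C4 bonds to C9, the carbon next to the ring oxygen. Within the four-carbon stretch, C5-C3 rises to a double bond, and C6-C5 and C3-C9 each drop to a single bond. C1-C4, a triple bond in the alkyne, is a double bond in the product. New in the product is a six-membered carbon ring, closed by the two new bonds. The ester link of the pyrone now bridges this ring between C6 and C9. C6 bears the trifluoromethyl group, the carbonyl carbon, C1 and C5; C9 bears its hydrogen, the ring oxygen, C3 and C4. Geometries from B3LYP-D3(BJ)/def2-SVP; on them electronic energies in the gas phase, barriers from the separated molecules. +4.2 kcal/mol: by so much this step's barrier moves from B3LYP-D3(BJ)/def2-SVP, 13.6 kcal/mol, to ωB97M-V/def2-TZVP, 17.8 kcal/mol. That move has a median of +4.7 kcal/mol in its class (77 steps computed alike) and runs from +4.0 kcal/mol to +8.1 kcal/mol in eight of ten: this step lies inside that span. For a next step of this class computed alike: add the class's median to the barrier at B3LYP-D3(BJ)/def2-SVP and allow for 3.4 kcal/mol: in eight of ten or more of these steps the sum lay that near the barrier at ωB97M-V/def2-TZVP. On this step itself 13.6 kcal/mol with the median added gives 18.3 kcal/mol, 0.5 kcal/mol from the 17.8 kcal/mol at ωB97M-V/def2-TZVP: within that allowance; with nothing added the two barriers lie 4.2 kcal/mol apart; this step is itself among the 77 steps counted.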